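Start at the reactant end of the path, before any bond has started to change, with two molecules on the left of the drawing: `C[C:2]#[N+:4][CH2-:9].C[C:3]#[C:6]c1ccccc1F>>C[C:2]1=[N:4][CH2:9][C:6](c2ccccc2F)=[C:3]1C`

The step drawn here, read from left to right, is a 1,3-dipolar cycloaddition of a nitrile ylide to an alkyne.

Take the ylide on its own, `C[C:2]#[N+:4][CH2-:9]`. Three atoms in a row do the work: C2, N4 and C9. As drawn, C2 is joined to N4 by a triple bond and N4 to C9 by a single bond. The formal charges are plus on N4 and minus on C9. C2 carries one methyl group. C9 is a plain methylene end, with two hydrogens and no other group.

Now the alkyne, `C[C:3]#[C:6]c1ccccc1F`. C3 and C6 are the two carbons of the triple bond, and neither has a hydrogen. C3 carries a methyl group. C6 carries a phenyl ring, and that ring has a fluorine in the ortho position, on the ring carbon next to the one bonded to C6. So the two ends of this triple bond are different: a methyl group on one, the fluorinated ring on the other.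

Next, match up the ends. Two bonds form, C2-C3 and C9-C6, and no bond breaks as drawn. The methyl-bearing end of the ylide joins the methyl-bearing end of the alkyne, and the methylene end joins the carbon that holds the fluorinated ring. C3-C6 stands as a triple bond in the alkyne and as a double bond in the product.

The product, `C[C:2]1=[N:4][CH2:9][C:6](c2ccccc2F)=[C:3]1C`, is a five-membered ring with one nitrogen and four carbons, and it has no formal charges. Going round it: C2, N4, C9, C6, C3, then back to C2. C2 has a double bond to N4 and keeps its methyl group. C9 keeps its two hydrogens and now sits between N4 and C6, the one ring atom with no double bond. C6 keeps the fluorinated ring and has a double bond to C3, which keeps its methyl group. The two methyl groups therefore end up on neighbouring ring atoms, C2 and C3.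

Energies are electronic, at B3LYP-D3(BJ)/def2-SVP in the gas phase, counted from the complex of the two partners; how far a bond has come means the share made of its change in Wiberg bond order between the path's two ends.

11.0 kcal/mol up to the saddle point, -85.8 kcal/mol from end to end of the path.

The saddle point in numbers: C2-C3 2.35 Å (bond order 0.23) and C9-C6 2.60 Å (bond order 0.16).

There the two forming bonds have come 19% of their way on the mean; in its class, 207 steps computed alike, the median is 19% and eight of ten lie between 16% and 20%: this step lies at that median.

These steps split at their median reaction energy, -86.8 kcal/mol: the more downhill half has its saddle points at a median of 18%, the other half at 19%: within a point of each other: in this class the two halves do not part; this step is of the less downhill half.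

From class to class: of the 167 classes computed alike, the third whose median reaction energies are the most downhill (-107.9 kcal/mol to -35.0 kcal/mol) has its classes' saddle points at a median of 26%, the middle third 39%, the third at the uphill end (-7.8 kcal/mol to +38.4 kcal/mol) 51%; this step's class, at -86.8 kcal/mol, is of the first third; for related steps textbooks know this direction, the more downhill the earlier the saddle point, as the Hammond postulate.

In this step's class the bonds have come within 3 points of the class's median in eight of ten or more of the steps: so much to allow for on a next step of the class.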